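Start with what hangs on the reacting atoms in `Fc1cccc([C@@H:7]([CH:6]=[CH2:5])[O:8][C:1](C(F)(F)F)=[NH:3])c1>>Fc1cccc(/[CH:7]=[CH:6]\[CH2:5][NH:3][C:1](C(F)(F)F)=[O:8])c1`. C7 carries the fluorophenyl ring and O8, and it is joined to C6 of the alkene, whose other carbon, C5, is a plain methylene end. C1 carries the trifluoromethyl group, with a single bond to O8 and a double bond to N3, and N3 has one hydrogen. Reading across, N3-C5 forms and O8-C7 breaks, while C1-O8 rises to a double bond, N3-C1 drops to a single bond, C7-C6 rises to a double bond and C6-C5 drops to a single bond.

The step drawn here, read from left to right, is a [3,3]-sigmatropic rearrangement of an allylic imidate to an amide (the Overman type).

From the structures one would expect the aryl ring on C7 to spread out positive character as O8-C7 stretches. The forecaster reasoned that the trifluoromethyl group on C1 would help O8 take on negative character. Both effects should loosen O8-C7 ahead of closing N3-C5. The forecaster expected that lead to stay short of a discrete ion pair, with one stage through one transition state. The forecaster thought that the strong energy gain from imidate to amide would pull the transition state toward the reactant side. The need to stretch O8-C7 and bring N3 within reach of C5 should keep it near the middle, so the forecaster judged it central. The forecaster expected the aryl ring on C7 to lower the cost of breaking O8-C7, and it reasoned from there to a figure for the barrier.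

Now the calculation. Unless something else is named, an energy here is an electronic energy at B3LYP-D3(BJ)/def2-SVP in the gas phase and a barrier is counted from the minimum at the reactant end of the path. Also, by bond order is meant the Wiberg bond order in the IAO basis.

Where does the transition state lie? The transition state lies at 42% of the stretch of the path in which the bonds change. Take N3-C5 and O8-C7 there: 42% of the way along the stretch of the path in which the bonds change, the electronic energy at B3LYP-D3(BJ)/def2-SVP in the gas phase lies 28.9 kcal/mol above the minimum at the reactant end of the path; N3-C5 measures 2.31 Å (bond order 0.24), O8-C7 measures 2.04 Å (0.32). The blind forecast that the transition state would be central holds: judged by how far the bond changes have come at the transition state, 44% on average (under 40% early, over 60% late), the transition state is central; the per cent of the stretch says where it lies on the way, which is another measure.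

How high is the barrier? The calculation gives a barrier of 35.9 kcal/mol in electronic energy above the minimum at the reactant end of the path at ωB97M-V/def2-TZVP//B3LYP-D3(BJ)/def2-SVP in the gas phase. The path's own figure is a barrier of 28.9 kcal/mol in electronic energy above the minimum at the reactant end of the path at B3LYP-D3(BJ)/def2-SVP in the gas phase. The blind forecast of 27.0 kcal/mol for the barrier in electronic energy above the minimum at the reactant end of the path at B3LYP-D3(BJ)/def2-SVP in the gas phase lies 1.9 kcal/mol under the calculated value and counts as a hit.

Do the two bonds change together or one after the other? The blind forecast that O8-C7 would change before N3-C5 along the path holds: along the path N3-C5 lags behind O8-C7. In figures, O8-C7 reaches half of its change at 32% of the stretch of the path in which the bonds change, and N3-C5 reaches half of its change at 62% of that stretch. As for the number of stages, the blind forecast that the path would run in one stage holds: the path has a single stage.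

Once more, take N3-C5 and O8-C7: 98% of the way along the stretch of the path in which the bonds change, the electronic energy at B3LYP-D3(BJ)/def2-SVP in the gas phase lies 2.6 kcal/mol above the minimum at the reactant end of the path; N3-C5 measures 1.55 Å (bond order 0.90), O8-C7 measures 2.50 Å (0.02). From the point at 98% of that stretch the energy has 24.6 kcal/mol yet to fall to the minimum at the product end of the path. The whole step has a -22.0 kcal/mol reaction energy in electronic energy between the minima at the two ends of the path at B3LYP-D3(BJ)/def2-SVP in the gas phase. This step's numbers are for its chair transition state.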